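The forecaster could see the structures and the bonds that change, and it could see no number of any calculation.

The step as drawn runs `FC(F)(F)[C:9]1=[CH:3][CH2:5][N:2]=[N:7][C@@H:1]1c1ccccc1>>FC(F)(F)/[C:9]([CH:3]=[CH2:5])=[CH:1]/c1ccccc1.[N:2]#[N:7]`.

As drawn, from left to right, this step is a retro-Diels-Alder loss of dinitrogen from a 3,6-dihydropyridazine to a diene.

What does the drawing itself offer? The ring of the reactant has six atoms: C1, N7, N2, C5, C3 and C9. C1 bears a phenyl group, C5 is a methylene and C9 bears the trifluoromethyl group. C9 and C3 share the ring's carbon-carbon double bond, and N2 and N7 share its nitrogen-nitrogen double bond. C5-N2 and C1-N7 break, and dinitrogen leaves. C5-C3 rises to a double bond, C9-C1 rises to a double bond, N2-N7 rises to a triple bond, and C3-C9 drops to a single bond.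

What would the transition state look like from the drawing alone? The forecaster reasoned that partial cleavage of C1-N7 would leave a benzylic centre delocalised by the phenyl group. It reasoned that C5 would have no such help as a bare methylene. It expected C1-N7 to be stretched well beyond C5-N2 at the saddle point.

The forecaster argued that dinitrogen and a conjugated diene would make the step strongly exergonic. A step of that kind should reach its saddle point early, with the carbon-nitrogen bonds only partly stretched. The forecaster judged the barrier from the cyclic array of six electrons, the benzylic help and this favourable energy balance. It guessed a length for each breaking bond from the same picture.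

How high is the climb? Unless something else is named, an energy here is a free energy (low modes after Grimme, 1 M) at ωB97X-D/def2-TZVP on geometries from B3LYP-D3(BJ)/def2-SVP in the gas phase, and a barrier is counted from the reactant at its lowest located minimum. Across the step the calculation has a reaction energy of -48.1 kcal/mol in free energy (low modes after Grimme, 1 M) between the separate, relaxed molecules of the two sides at ωB97X-D/def2-TZVP//B3LYP-D3(BJ)/def2-SVP in the gas phase. The climb comes out as a barrier of 11.5 kcal/mol in free energy (low modes after Grimme, 1 M) above the reactant at its lowest located minimum at ωB97X-D/def2-TZVP//B3LYP-D3(BJ)/def2-SVP in the gas phase. The blind forecast of 25.0 kcal/mol for the barrier in free energy (low modes after Grimme, 1 M) above the reactant at its lowest located minimum at ωB97X-D/def2-TZVP//B3LYP-D3(BJ)/def2-SVP in the gas phase was 13.5 kcal/mol too high.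

Now the bond to the methylene end. In the calculation the path opens with C5-N2 measuring 1.50 Å at the reactant end of the path. Then comes C5-N2 measuring 1.76 Å at the transition state. The forecast of 1.92 Å for C5-N2 was 0.16 Å too long.

Next is the bond at the carbon that bears the phenyl group. Its path opens with C1-N7 measuring 1.53 Å at the reactant end of the path. Then comes C1-N7 measuring 1.94 Å at the transition state. The forecast of 2.30 Å for C1-N7 was 0.36 Å too long.

What is the motion over the saddle point? The optimised structure has a single imaginary frequency of 484i cm-1, and the path runs in one stage. Of the stretching of the two breaking bonds in the imaginary mode, C5-N2 makes up 53%.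

How far have the bonds come at that point? Bond orders are Wiberg bond orders in the IAO basis and charges are IAO charges, at B3LYP-D3(BJ)/def2-SVP. The two breaking bonds stand with C5-N2 with a bond order of 0.63 at the transition state and C1-N7 with a bond order of 0.50. Around them lie C5-C3 with a bond order of 1.25, C9-C1 with a bond order of 1.24 and C3-C9 with a bond order of 1.55. Between the nitrogens stands N7-N2 with a bond order of 2.37. C5-N2 has made 34% of its change in bond order, and C1-N7 has made 45% of its change in bond order. On average the two breaking bonds stand at 40% of their change in bond order. The blind forecast that the transition state would be early holds: this is an early transition state.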